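`C=[C:3]=[N+:7]=[C:9](C)[N:5]([CH2-:4])[CH3:6]`

Let us start with the bonds, because everything else hangs on them. One bond has to be made, C6-C3, and one bond has to be broken, C6-N5. Here is the whole change with its labels: `C=[C:3]=[N+:7]=[C:9](C)[N:5]([CH2-:4])[CH3:6]>>C=[C:3](/[N:7]=[C:9](/C)[N:5]=[CH2:4])[CH3:6]`.

Look at the reactant, `C=[C:3]=[N+:7]=[C:9](C)[N:5]([CH2-:4])[CH3:6]`. C6 is a methyl carbon, and it sits on the nitrogen N5. That same nitrogen carries the methylene carbon C4, drawn with a negative formal charge, and it is joined to C9. From C9 you go on to N7, drawn with a positive formal charge, and from N7 to C3, which carries a terminal methylene group on its other side. What stands between the place the methyl group leaves and the place it arrives? Count along the chain: N5, C9, N7, C3. The methyl group travels from one end of that chain of four atoms to the other.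

Now look at the product, `C=[C:3](/[N:7]=[C:9](/C)[N:5]=[CH2:4])[CH3:6]`. C6 is bonded to C3, the formal charges are gone, and C4-N5 rises to a double bond. C3-N7 drops to a single bond.

So what is open? Where on the path does the transition state lie? How high is it? And do the two bonds to the methyl carbon change one by one, or do they share the work evenly?

You need two conventions to read what follows. For anything said of how strong a bond is, bond orders are Wiberg bond orders in the IAO basis. For the energies, barriers are counted from the minimum at the reactant end of the path; unless something else is named they are given in electronic energy, in the gas phase, at B3LYP-D3(BJ)/def2-SVP.

Now walk along the path and keep your eye on the methyl carbon and its two partners, the nitrogen it leaves and the carbon it goes to. Where is the top? In the calculation, the transition state lies at 41% of the stretch of the path in which the bonds change. What do the two distances around C6 look like there? You find that at 41% of the stretch of the path in which the bonds change the electronic energy at B3LYP-D3(BJ)/def2-SVP in the gas phase is 42.8 kcal/mol above the minimum at the reactant end of the path, with C6-C3 at 2.37 Å (bond order 0.29), C6-N5 at 2.06 Å (0.43). Put the two bond orders next to each other yourself and see what holds the methyl carbon at that moment.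

How high is the climb, then? The path's own top corresponds to a barrier of 42.8 kcal/mol in electronic energy above the minimum at the reactant end of the path at B3LYP-D3(BJ)/def2-SVP in the gas phase. A second energy on the same geometries comes out as a barrier of 43.5 kcal/mol in electronic energy above the minimum at the reactant end of the path at ωB97M-V/def2-TZVP//B3LYP-D3(BJ)/def2-SVP in the gas phase.

That leaves the question of sequence. Which of the two bonds to the methyl carbon moves ahead of the other? The computed bond orders settle it: along the path C6-N5 changes before C6-C3.

Now go on past the top toward the product end. What to look at next is again the pair of distances around C6, and where the energy stands relative to the starting minimum. Close to the end of the stretch, at 96% of the stretch of the path in which the bonds change the electronic energy at B3LYP-D3(BJ)/def2-SVP in the gas phase is 4.6 kcal/mol below the minimum at the reactant end of the path, with C6-C3 at 1.75 Å (bond order 0.93), C6-N5 at 2.38 Å (0.03).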